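`C=CC[N+:8](=[CH2:5])[O-:6].C1C[CH:3]=[CH:1]O1>>C=CC[N:8]1[CH2:5][C@@H:3]2CCO[C@@H:1]2[O:6]1`

`COC(=O)C[N+:8](=[CH2:5])[O-:6].C1C[CH:3]=[CH:1]O1>>COC(=O)C[N:8]1[CH2:5][C@H:3]2CCO[C@H:1]2[O:6]1`

Each of the two reactions drawn here, read from left to right, is a 1,3-dipolar cycloaddition of a nitrone to an alkene.

The allyl member and the (methoxycarbonyl)methyl member share one alkene, `[CH:3]1=[CH:1]OCC1`: a five-membered ring of four carbons and one oxygen, in which C3 and C1 are joined by the double bond and C1 also carries the ring oxygen. They also share the reacting part of the nitrone, where N8, with a formal positive charge, stands between the methylene end C5, to which it is double-bonded, and O6, which has a formal negative charge. In both reactions two bonds form, C5-C3 and O6-C1, while C3-C1 drops to a single bond and C5-N8 drops to a single bond; no bond breaks as drawn. The changed group stands on N8: allyl in `C=CC[N+:8](=[CH2:5])[O-:6]`, (methoxycarbonyl)methyl in `[CH2:5]=[N+:8]([O-:6])CC(=O)OC`. This places it on the middle atom of the dipole, next to C5 and O6, the two dipole atoms that gain a new bond. Each group is joined to N8 through a methylene carbon, and beyond that carbon the allyl group continues with its carbon-carbon double bond and the other with the ester group. Each product is a neutral fused bicycle: the new five-membered ring of N8, C5, C3, C1 and O6 shares the C3-C1 bond with the original oxygen ring, and N8 retains its group.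

The two barriers have the same kind of zero: the separated molecules; which barrier is the lower is said only for gaps over 1.0 kcal/mol; the energies at both levels rest on the geometries optimised at B3LYP-D3(BJ)/def2-SVP; electronic energy and the gas phase apply to every barrier here. For the allyl member the barrier at B3LYP/def2-SVP is 15.4 kcal/mol, for the (methoxycarbonyl)methyl member it is 13.7 kcal/mol; the (methoxycarbonyl)methyl member's is the lower by 1.7 kcal/mol. The barriers at B3LYP-D3(BJ)/def2-SVP are 7.4 kcal/mol for the allyl member and 6.4 kcal/mol for the (methoxycarbonyl)methyl member: 1.0 kcal/mol apart, and so too close to call. Going from B3LYP/def2-SVP to B3LYP-D3(BJ)/def2-SVP, the barrier of the allyl member moves by -8.0 kcal/mol, that of the (methoxycarbonyl)methyl member by -7.3 kcal/mol; the gap between the two, counted as the (methoxycarbonyl)methyl member's barrier less the allyl member's, changes from -1.7 kcal/mol to -1.0 kcal/mol, by 0.7 kcal/mol. Among 348 counted pairs that 443 reactions of the class form, 8.8 kcal/mol is the median size of a barrier's move and 0.5 kcal/mol that of a gap's; eight of ten gaps move by 0.9 kcal/mol or less; of the 245 pairs whose gap is called at B3LYP/def2-SVP, the order at B3LYP-D3(BJ)/def2-SVP is the same in 228, the reverse in none and too close to call in 17; this pair is one of those counted. As for a further pair of this class, the gap at B3LYP-D3(BJ)/def2-SVP is estimated as the gap at B3LYP/def2-SVP, plus or minus 0.9 kcal/mol in eight cases of ten; against a gap's 0.5 kcal/mol, a barrier's own median move is 8.8 kcal/mol: twice as much or more; what is counted is what the change of level does to a pair's gap, not the error of either level. This pair's gap moves by 0.7 kcal/mol, within the allowance of 0.9 kcal/mol; and the order that is called at B3LYP/def2-SVP cannot be called at B3LYP-D3(BJ)/def2-SVP.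

How often such an estimate holds was counted on some computed cases of the class; for further cases it may hold less often.

Each member's transition state is the endo one; the exo paths are not compared here. On the same geometries the more reliable ωB97M-V/def2-TZVP gives barriers of 14.1 kcal/mol for the allyl member and 13.4 kcal/mol for the (methoxycarbonyl)methyl member.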